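Fluoro member: `O=[C:3]=[CH:1]F.Fc1cc(F)cc([CH:8]=[O:2])c1>>O=[C:3]1[C@H:1](F)[C@H:8](c2cc(F)cc(F)c2)[O:2]1`. 2-thienyl member: `O=[C:3]=[CH:1]c1cccs1.Fc1cc(F)cc([CH:8]=[O:2])c1>>O=[C:3]1[C@H:1](c2cccs2)[C@H:8](c2cc(F)cc(F)c2)[O:2]1`.

Taken from left to right as drawn, the one reaction is a [2+2] cycloaddition of a ketene with a carbonyl compound to a beta-lactone and so is the other.

One group is the whole change between the two drawings: the substituent on the ketene carbon C1, a fluorine atom in the fluoro member and a thiophene ring in the 2-thienyl member. Left-hand side, both reactions: two separate molecules. One is the ketene, with C1 double-bonded to C3 and C3 double-bonded to its own oxygen. The other is the same benzaldehyde in both, two ring fluorines on it, with C8 as the aldehyde carbon and O2 as the aldehyde oxygen.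

Right-hand side, both reactions: one molecule, a beta-lactone, whose ring has four atoms. Going round that ring: C1, C3, O2, C8, then back to C1.

Bond changes, told once for both. C1-C8 forms. C3-O2 forms. C1-C3 drops to a single bond, and C8-O2 drops to a single bond, so both stay in the drawing as ring bonds and nothing is lost outright.

Now where the group sits. On the left it is on C1, one of the atoms whose bonds change, beside the one hydrogen there. On the right it is on that same atom, now a ring carbon bonded to C3 and C8. In the fluoro member the fluorine is directly on C1. In the 2-thienyl member a ring carbon is directly on C1, and the sulfur next to that carbon stands two bonds from C1.

What is compared throughout is the reaction energy at B3LYP-D3(BJ)/def2-SVP in the gas phase; reactants and products keep the structures optimised at B3LYP-D3(BJ)/def2-SVP, where their harmonic frequencies are computed as well; right-hand side less left-hand side, taken between the separate, relaxed molecules of the two sides: that is either member's reaction energy; reaction energies are ranked with their signs, the more negative being the lower, and not ranked at 1.0 kcal/mol or less apart; each free energy is that of ideal gases at 1 atm and 298.15 K; two molecules end as one in both reactions: translation and rotation are given up for vibration, a loss of entropy that the free energy counts and the electronic energy does not.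

In electronic energy, -39.9 kcal/mol is computed as the reaction energy of the fluoro member, -28.5 kcal/mol as that of the 2-thienyl member; the difference comes to 11.4 kcal/mol, and the lower value belongs to the fluoro member.

The fluoro member's reaction energy in free energy amounts to -22.9 kcal/mol, the 2-thienyl member's to -11.3 kcal/mol: the fluoro member is lower in reaction energy by 11.6 kcal/mol.

The difference, the 2-thienyl member's reaction energy less the fluoro member's, is itself a reaction energy: that of a formal exchange, the 2-thienyl member's reaction run forwards and the fluoro member's run backwards.

Between electronic energy and free energy the shifts in reaction energy are +17.0 kcal/mol for the fluoro member, +17.2 kcal/mol for the 2-thienyl member: the difference goes from +11.4 kcal/mol to +11.6 kcal/mol, a change of 0.2 kcal/mol.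

For 461 pairs from 357 reactions of the class, signs aside, the median is 18.1 kcal/mol for a reaction energy's shift and 0.3 kcal/mol for a difference's change, and 0.7 kcal/mol bounds the change in eight pairs out of ten; a lower member can be named in electronic energy in 393 pairs: in free energy the same member is lower in 378, the other in none, and the call is too close in 15; this pair was itself counted.

On a further pair from this class, estimate the difference in free energy by the one in electronic energy; eight times out of ten the two lie within 0.7 kcal/mol; in 378 of the 393 ranked pairs the lower member stays the same; the 0.3 kcal/mol of a difference compares with 18.1 kcal/mol for a reaction energy on its own: at least double; what is measured is the change of the kind of energy, not the error of the harmonic treatment.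

This pair: a change of 0.2 kcal/mol in the difference, within the 0.7 kcal/mol that covers eight pairs in ten; the ranking is the same both times: the fluoro member lies lower in electronic energy and in free energy.

How often such an estimate holds was counted on some computed cases of the class; for further cases it may hold less often.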